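In `CC(C)CC(C)(C)[C:3]#[CH:8].Cl[B:6](Cl)[Cl:2]>>CC(C)CC(C)(C)/[C:3](=[CH:8]/[Cl:2])[B:6](Cl)Cl`, C3-B6 and C8-Cl2 have to be made and B6-Cl2 has to be broken. The step drawn here, read from left to right, is a haloboration of an alkyne, boron and the halogen adding to one side over four centres.

What are the two molecules? One is the terminal alkyne `[CH:8]#[C:3]C(C)(C)CC(C)C`, with the triple bond between C3 and C8. The other is boron trichloride, `Cl[B:6](Cl)[Cl:2]`, in which B6 carries three chlorine atoms, Cl2 among them.

What sits at the reacting atoms? C8 carries a single hydrogen. C3 carries a quaternary carbon, and that carbon bears two methyl groups and an isobutyl chain.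

Which atom takes which partner? Boron goes to C3, the inner alkyne carbon, and Cl2 passes from B6 to the terminal carbon C8.

What is new in the product, `CC(C)CC(C)(C)/[C:3](=[CH:8]/[Cl:2])[B:6](Cl)Cl`? C3-C8 drops to a double bond. C3 now bears the dichloroboryl group, C8 bears Cl2, and Cl2 stands cis to B6 across that double bond.

Counted from the separated molecules: electronic energies, gas phase, geometries from B3LYP-D3(BJ)/def2-SVP throughout. From M06-2X/def2-TZVP to ωB97M-V/def2-TZVP this step's barrier goes from 19.5 kcal/mol to 17.0 kcal/mol: by -2.5 kcal/mol. Over 87 steps of the class, computed alike, that change has a median of -2.5 kcal/mol; its middle eight tenths run from -3.2 kcal/mol to -1.9 kcal/mol: this step lies inside that span. For a next step computed alike expect the barrier at ωB97M-V/def2-TZVP within 0.7 kcal/mol of its barrier at M06-2X/def2-TZVP plus the class's median: for eight of ten or more of the counted steps the allowance was enough. With no median added, this step's two barriers, 19.5 kcal/mol and 17.0 kcal/mol, are 2.5 kcal/mol apart; the sum with the median is 17.0 kcal/mol, 0.0 kcal/mol the distance left: within the allowance. This step is one of the 87 steps counted.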